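`C/[N:6]=[C:5](\C)[O:2][c:4]1ccccc1C=O>>C[N:6]([C:5](C)=[O:2])[c:4]1ccccc1C=O`

`CCC(=O)c1cccc[c:4]1[O:2]/[C:5](C)=[N:6]/C>>CCC(=O)c1cccc[c:4]1[N:6](C)[C:5](C)=[O:2]`

As drawn, from left to right, either reaction is a Chapman rearrangement.

What stays the same in both reactions is the working part of the molecule. A benzene ring carries oxygen O2 on its carbon C4, and O2 leads to C5, the central carbon of an imidate. C5 carries a methyl group and a double bond to N6, and N6 carries a methyl group of its own. In the formyl member and the propanoyl member alike, the new bond C4-N6 forms and C4-O2 breaks, so the ring leaves oxygen and ends up on nitrogen. C5 stays bonded to both O2 and N6: O2-C5 rises to a double bond, and C5-N6 drops to a single bond.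

The one group that is changed is the carbonyl group on the ring. The formyl member has an aldehyde there, with a hydrogen on the carbonyl carbon; the propanoyl member has a ketone, with an ethyl group on that carbon. This group stands on the ring carbon next to C4, and that ring carbon neither gains nor loses a bond. Each product is an amide: N6 carries the ring, its methyl group and C5, and C5 carries its methyl group and the carbonyl oxygen O2. The formyl member's product is still an aldehyde, and the propanoyl member's is still a ketone.

One set of geometries, from B3LYP-D3(BJ)/def2-SVP, serves both kinds of energy, and the harmonic frequencies come from there too; the two barriers have one kind of zero: the reactant at its lowest located minimum; gaps of 1.0 kcal/mol or less are left uncalled; every barrier below is computed at B3LYP-D3(BJ)/def2-SVP in the gas phase; the free energies are for 298.15 K, each molecule taken as an ideal gas at 1 atm.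

In electronic energy one finds a barrier of 31.9 kcal/mol for the formyl member and of 33.7 kcal/mol for the propanoyl member, a gap of 1.8 kcal/mol with the formyl member as the lower.

In free energy the barrier is 31.3 kcal/mol for the formyl member and 33.7 kcal/mol for the propanoyl member; the formyl member's is the lower by 2.4 kcal/mol.

The formyl member's barrier moves by -0.6 kcal/mol from electronic energy to free energy, the propanoyl member's by 0.0 kcal/mol; the gap, the propanoyl member's barrier less the formyl member's, goes from +1.8 kcal/mol to +2.4 kcal/mol: a move of 0.6 kcal/mol.

Across 178 counted pairs of 132 reactions in this class, a single barrier moves by a median of 1.0 kcal/mol, the gap of a pair by a median of 0.5 kcal/mol, signs left aside; eight of ten gaps keep within 0.9 kcal/mol; of the 99 pairs whose gap is called in electronic energy, the order is kept in free energy by 79, turned round by none and too close to call for 20; this pair is one of those counted.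

For a further pair of this class, the gap in free energy is estimated as the gap in electronic energy, plus or minus 0.9 kcal/mol in eight cases of ten; the barriers themselves move at least twice as far: 1.0 kcal/mol in the median against 0.5 kcal/mol; these numbers are on the change of the kind of energy alone, not on how true the harmonic treatment is.

Worked on this pair: a move of 0.6 kcal/mol, within the 0.9 kcal/mol that eight of ten keep; the formyl member has the lower barrier in electronic energy and in free energy alike: the order holds.

How often such an estimate holds was counted on some computed cases of the class; for further cases it may hold less often.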